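`FC(F)(F)[C@@H:7]([CH2:6][CH:3]=[CH2:9])[C:5](C(F)(F)F)=[CH2:2]`

We begin with what has to be made and what has to be broken. C9-C2 forms. C6-C7 breaks. We write the whole reaction on the board: `FC(F)(F)[C@@H:7]([CH2:6][CH:3]=[CH2:9])[C:5](C(F)(F)F)=[CH2:2]>>FC(F)(F)/[CH:7]=[C:5](/C(F)(F)F)[CH2:2][CH2:9][CH:3]=[CH2:6]`. As drawn, from left to right, this step is a Cope rearrangement. Let us walk along the chain in the reactant, which runs C9, C3, C6, C7, C5, C2. C9 and C2 are the two methylene ends, each in a double bond, C9 to C3 and C2 to C5. C7 carries one trifluoromethyl group and C5 carries the other. On the product side, C3-C6 rises to a double bond. C7-C5 rises to a double bond as well. C9-C3 drops to a single bond, and C5-C2 drops to a single bond.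

We locate the saddle point and the minima on both sides at B3LYP-D3(BJ)/def2-SVP. In the optimised saddle point, the reacting atoms form a ring of six atoms, a boat. Each other level is a single point on those structures, and that leaves us with some open questions. What does going to B3LYP-D3(BJ)/6-31G(d) do to the barrier? What does going to B3LYP-D3(BJ)/def2-TZVP do to it? How high is the barrier at each of the three levels?

Before we write any energy on the board, we settle the convention: the level is B3LYP-D3(BJ)/def2-SVP in the gas phase, the energies are given in electronic energy and a barrier is counted from the reactant at its lowest located minimum, unless something else is named. Now we take the basis sets one after another, by name. Set against B3LYP-D3(BJ)/def2-SVP, B3LYP-D3(BJ)/6-31G(d)//B3LYP-D3(BJ)/def2-SVP moves the barrier, counted from the reactant at its lowest located minimum, by 0.9 kcal/mol: the two values count as about the same; both barriers are in electronic energy in the gas phase. We turn to the remaining basis set. Set against B3LYP-D3(BJ)/def2-SVP, B3LYP-D3(BJ)/def2-TZVP//B3LYP-D3(BJ)/def2-SVP moves the barrier, counted from the reactant at its lowest located minimum, by 0.9 kcal/mol: the two values count as about the same; both barriers are in electronic energy in the gas phase.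

Now for the barriers themselves, with the geometry's own level at the head of the column. There we write a 37.5 kcal/mol barrier in electronic energy above the reactant at its lowest located minimum at B3LYP-D3(BJ)/def2-SVP in the gas phase. Next comes a 36.6 kcal/mol barrier in electronic energy above the reactant at its lowest located minimum at B3LYP-D3(BJ)/6-31G(d)//B3LYP-D3(BJ)/def2-SVP in the gas phase. The column closes with a 36.6 kcal/mol barrier in electronic energy above the reactant at its lowest located minimum at B3LYP-D3(BJ)/def2-TZVP//B3LYP-D3(BJ)/def2-SVP in the gas phase.

We still have the far end of the path, where the product stands against the reactant. The calculation has a 1.4 kcal/mol reaction energy in electronic energy between the reactant and the product, each at its lowest located minimum at B3LYP-D3(BJ)/def2-SVP in the gas phase. In the same order of levels, we add a 0.8 kcal/mol reaction energy in electronic energy between the reactant and the product, each at its lowest located minimum at B3LYP-D3(BJ)/6-31G(d)//B3LYP-D3(BJ)/def2-SVP in the gas phase. Our last entry is a 0.8 kcal/mol reaction energy in electronic energy between the reactant and the product, each at its lowest located minimum at B3LYP-D3(BJ)/def2-TZVP//B3LYP-D3(BJ)/def2-SVP in the gas phase.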